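Given the bicycle `COC(OC)[C:7]1=[C:5](C#N)[C@@H:6]2O[C@H:3]1[CH:4]=[CH:9]2`, which of its two carbon bridges departs?

An oxygen atom spans the bridgeheads C3 and C6, and two carbon bridges join the same bridgeheads. One consists of C4 and C9, which bear only hydrogens. The other consists of C5 and C7, with a cyano group on C5 and a dimethoxymethyl group on C7. Both carbon bridges are drawn as double bonds. Each is held by two single bonds to the bridgeheads, and losing a bridge means breaking that pair.

In the loss of less substituted bridge, C6-C9 and C3-C4 break: `COC(OC)[C:7]1=[C:5](C#N)[C@@H:6]2O[C@H:3]1[CH:4]=[CH:9]2>>COC(OC)[c:7]1[c:5](C#N)[cH:6]o[cH:3]1.[CH:9]#[CH:4]`. C4 and C9 leave as acetylene, and the five-membered ring around the oxygen becomes a furan carrying both groups. In the loss of more substituted bridge, C6-C5 and C3-C7 break: `COC(OC)[C:7]1=[C:5](C#N)[C@H:6]2O[C@@H:3]1[CH:4]=[CH:9]2>>COC(OC)[C:7]#[C:5]C#N.o1[cH:6][cH:9][cH:4][cH:3]1`. Here the ring around the oxygen becomes the parent furan, and C5 and C7 leave as an alkyne with the cyano group at one end and the dimethoxymethyl group at the other. The two paths are drawn from mirror images of the bicycle, but either enantiomer can take either path.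

Three matters stand open. How far has each breaking bond come at its transition state? How high is each barrier, measured from the same zero? And do the two bonds of a pair go in step?

The breaking bonds need a measure: bond orders are Wiberg bond orders in the IAO basis, at B3LYP-D3(BJ)/def2-SVP. Take the acetylene-losing path first. C6-C9 has covered 58% of the way to its product bond order at the transition state of the loss of less substituted bridge path, and C3-C4 has covered 62% of the way to its product bond order. For this pair, on average the two breaking bonds stand at 60% of their change in bond order. The furan-losing path has its own pair of bonds. C6-C5 has covered 71% of the way to its product bond order at the transition state of the loss of more substituted bridge path, while C3-C7 has covered 50% of the way to its product bond order. For this pair, on average the two breaking bonds stand at 61% of their change in bond order.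

The two saddle points can now be placed. Barriers are counted from the reactant at its lowest located minimum; unless something else is named they are given in electronic energy, in the gas phase, at ωB97M-V/def2-TZVP//B3LYP-D3(BJ)/def2-SVP. For the two saddle points, from the loss of more substituted bridge path to the loss of less substituted bridge path the barrier in electronic energy above the reactant at its lowest located minimum at ωB97M-V/def2-TZVP//B3LYP-D3(BJ)/def2-SVP in the gas phase goes up by 3.1 kcal/mol, from 40.1 kcal/mol to 43.2 kcal/mol. On the fork posed at the outset, the loss of more substituted bridge path is favoured over the loss of less substituted bridge path, of the paths computed.

What sets the two transition states apart? One candidate is the distance the breaking pairs have travelled. The mean share of their change in bond order that the two breaking bonds have made at the transition state of the loss of more substituted bridge path, 61%, and that at the transition state of the loss of less substituted bridge path, 60%, are about the same. Where on the path do the saddle points stand? The transition state is late in both paths. Do the two bonds of a pair keep pace with each other? The synchronicity at the transition state of the loss of less substituted bridge path, 0.97, is larger than that at the transition state of the loss of more substituted bridge path, 0.82. Within the furan-losing path the two bonds can be ranked: at the transition state of the loss of more substituted bridge path, C6-C5 is further along than C3-C7.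

What of the products themselves, acetylene and a substituted furan on one side, the parent furan and an alkyne on the other? The reaction energy in electronic energy between the separate, relaxed molecules of the two sides at ωB97M-V/def2-TZVP//B3LYP-D3(BJ)/def2-SVP in the gas phase on the loss of less substituted bridge path, 18.9 kcal/mol, is lower than that on the loss of more substituted bridge path, 21.2 kcal/mol.

The two barriers can be set side by side once more: the barrier in electronic energy above the reactant at its lowest located minimum at B3LYP-D3(BJ)/def2-SVP in the gas phase on the loss of less substituted bridge path, 38.7 kcal/mol, is higher than that on the loss of more substituted bridge path, 31.6 kcal/mol.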